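Read off the drawn structures, `C/[CH:6]=[N+:4](/C)[O-:3].NC(=O)[CH:2]=[CH2:9]>>C[C@H:6]1[N:4](C)[O:3][C@@H:2](C(N)=O)[CH2:9]1` places a methyl group and one hydrogen on C6 and another methyl group on N4, while O3 is bonded to N4 alone; in the other partner a primary amide group and one hydrogen sit on C2, and C9 is a terminal methylene end.

As drawn, from left to right, this step is a 1,3-dipolar cycloaddition of a nitrone to an alkene.

The nitrone `C/[CH:6]=[N+:4](/C)[O-:3]` holds its three reacting atoms in a row, C6, N4 and O3, with a double bond between C6 and N4, a formal positive charge on N4 and a formal negative charge on O3. The alkene `NC(=O)[CH:2]=[CH2:9]` brings the two carbons C2 and C9, joined by a double bond, with the carbonyl carbon of the amide group attached to C2. The labels pair the ends in one way: C6 meets C9, and O3 meets C2. The amide-bearing carbon takes the oxygen, and the methyl-bearing carbon takes the methylene end. Two bonds form in this step, C6-C9 and O3-C2. C6-N4 drops to a single bond, and C9-C2 drops to a single bond. No atom leaves: every atom of both reactants stands in the product. The transition state of this step has the shape exo, with the amide carbonyl group s-cis to the reacting C9-C2 double bond.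

The product `C[C@@H:6]1[CH2:9][C@H:2](C(N)=O)[O:3][N:4]1C` is a saturated five-membered ring that holds one nitrogen and one oxygen side by side. C6 keeps its methyl group and C2 its amide group, both now stereocentres as drawn, C9 is a ring methylene between them, and N4 and O3 are neutral.

Geometries from B3LYP-D3(BJ)/def2-SVP; on them electronic energies in the gas phase, barriers from the separated molecules. From B3LYP-D3(BJ)/def2-SVP to B3LYP-D3(BJ)/def2-TZVP this step's barrier goes from 3.0 kcal/mol to 9.0 kcal/mol: by +6.0 kcal/mol. Among the 299 steps of its class computed alike the median move is +5.5 kcal/mol; between +4.3 kcal/mol and +6.6 kcal/mol lie eight of ten: this step lies inside that span. A next step of this class computed alike: its barrier at B3LYP-D3(BJ)/def2-SVP plus the class's median, give or take 1.2 kcal/mol, is what to expect at B3LYP-D3(BJ)/def2-TZVP: it held in eight of ten or more of these steps. Tried on this step: 8.5 kcal/mol expected, 9.0 kcal/mol found at B3LYP-D3(BJ)/def2-TZVP: off by 0.5 kcal/mol, inside the allowance.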